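As drawn, the dipole `C/[CH:6]=[O+:4]/[O-:5]` carries a methyl group on its carbon C6, with O4 in the middle and O5 at the other end. The alkene `O=[N+]([O-])/[CH:1]=[CH:9]/C1CC1` has two unlike ends: C1 bears the nitro group and C9 bears a cyclopropyl group, each joined directly to a reacting carbon. The two molecules can meet in two ways. One pairing is drawn as `C/[CH:6]=[O+:4]/[O-:5].O=[N+]([O-])/[CH:1]=[CH:9]/C1CC1>>C[C@H:6]1[O:4][O:5][C@H:1]([N+](=O)[O-])[C@H:9]1C1CC1`: C6-C9 forms and O5-C1 forms, and the nitro-bearing carbon is then bonded to oxygen. The other pairing is drawn as `C/[CH:6]=[O+:4]/[O-:5].O=[N+]([O-])/[CH:1]=[CH:9]/C1CC1>>C[C@@H:6]1[O:4][O:5][C@H:9](C2CC2)[C@H:1]1[N+](=O)[O-]`: C6-C1 forms and O5-C9 forms, and the nitro-bearing carbon is then bonded to carbon. In both, C6-O4 drops to a single bond, and C9-C1 drops to a single bond. Each pairing can pass through a transition state of endo or of exo shape, with the nitro group as the reference. That makes four paths: the exo nitro-bearing carbon at oxygen path, the exo nitro-bearing carbon at carbon path, the endo nitro-bearing carbon at oxygen path and the endo nitro-bearing carbon at carbon path. Every product as drawn is a five-membered ring with two oxygens side by side, and the four differ in constitution or configuration: `C[C@H]1OO[C@H]([N+](=O)[O-])[C@H]1C1CC1`, `C[C@@H]1OO[C@H](C2CC2)[C@H]1[N+](=O)[O-]`, `C[C@@H]1OO[C@H]([N+](=O)[O-])[C@H]1C1CC1` and `C[C@@H]1OO[C@@H](C2CC2)[C@@H]1[N+](=O)[O-]`.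

The forecaster reasoned that O5 would be the nucleophilic end of the dipole and C6 its electron-poor end. The forecaster thought that the nitro group would drain electrons from C1 and would leave C9 as the carbon a nucleophile would seek. The forecaster reasoned that the matched pairing would join O5 to C9 and C6 to C1. The cyclopropyl group on C9 was thought to help by supporting partial positive character there. The forecaster argued that the reversed pairing would put the nucleophilic oxygen on a carbon already drained by the nitro group. The forecaster expected that both nitro-bearing carbon at oxygen paths would lie clearly above both nitro-bearing carbon at carbon paths. The forecaster judged that an endo approach would offer small stabilizing overlap and would bring some repulsion between the nitro group and the oxygen end of the dipole. The forecaster expected that exo would lie a little below endo within each pairing.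

The level is ωB97M-V/def2-TZVP//B3LYP-D3(BJ)/def2-SVP in the gas phase and the energies are given in electronic energy, unless something else is named; a barrier is counted from the separated molecules. The blind forecast that the barriers would rise in the order the exo nitro-bearing carbon at carbon path, the endo nitro-bearing carbon at carbon path, the exo nitro-bearing carbon at oxygen path and the endo nitro-bearing carbon at oxygen path does not hold: in rising order of the barrier in electronic energy above the separated molecules at ωB97M-V/def2-TZVP//B3LYP-D3(BJ)/def2-SVP in the gas phase: the endo nitro-bearing carbon at carbon path, -8.1 kcal/mol; the exo nitro-bearing carbon at carbon path, -7.0 kcal/mol; the exo nitro-bearing carbon at oxygen path, -2.6 kcal/mol; the endo nitro-bearing carbon at oxygen path, -1.3 kcal/mol.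

What do the two forming bonds look like at each saddle point? By bond order is meant the Wiberg bond order in the IAO basis, at B3LYP-D3(BJ)/def2-SVP. The optimised structure has C6-C9 at 2.32 Å and O5-C1 at 2.22 Å at the transition state of the exo nitro-bearing carbon at oxygen path. In this structure, C6-C9 has covered 24% of the way to its product bond order, and O5-C1 has covered 20% of the way to its product bond order. The partner with the same shape and the other pairing has C6-C1 at 2.52 Å and O5-C9 at 2.23 Å at the transition state of the exo nitro-bearing carbon at carbon path. At this saddle point, C6-C1 has covered 16% of the way to its product bond order, and O5-C9 has covered 24% of the way to its product bond order. Turning to the endo shape, the calculation finds C6-C9 at 2.37 Å and O5-C1 at 2.22 Å at the transition state of the endo nitro-bearing carbon at oxygen path. Here C6-C9 has covered 25% of the way to its product bond order, and O5-C1 has covered 20% of the way to its product bond order. The remaining endo path comes to C6-C1 at 2.58 Å and O5-C9 at 2.19 Å at the transition state of the endo nitro-bearing carbon at carbon path. For this one, C6-C1 has covered 16% of the way to its product bond order, and O5-C9 has covered 24% of the way to its product bond order. The transition state is early in all four paths.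

From the transition states the paths run on to their rings. The closed rings begin with a reaction energy of -65.0 kcal/mol in electronic energy between the separate, relaxed molecules of the two sides at ωB97M-V/def2-TZVP//B3LYP-D3(BJ)/def2-SVP in the gas phase on the exo nitro-bearing carbon at oxygen path. Next comes a reaction energy of -65.5 kcal/mol in electronic energy between the separate, relaxed molecules of the two sides at ωB97M-V/def2-TZVP//B3LYP-D3(BJ)/def2-SVP in the gas phase on the exo nitro-bearing carbon at carbon path. The third ring has a reaction energy of -66.5 kcal/mol in electronic energy between the separate, relaxed molecules of the two sides at ωB97M-V/def2-TZVP//B3LYP-D3(BJ)/def2-SVP in the gas phase on the endo nitro-bearing carbon at oxygen path. The fourth ring comes to a reaction energy of -65.6 kcal/mol in electronic energy between the separate, relaxed molecules of the two sides at ωB97M-V/def2-TZVP//B3LYP-D3(BJ)/def2-SVP in the gas phase on the endo nitro-bearing carbon at carbon path.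

Back at the saddle points, the four barriers span a range of 6.8 kcal/mol between the lowest and the highest value of the barrier in electronic energy above the separated molecules at ωB97M-V/def2-TZVP//B3LYP-D3(BJ)/def2-SVP in the gas phase in the series. Two comparisons reach across the fork. The barrier in electronic energy above the separated molecules at ωB97M-V/def2-TZVP//B3LYP-D3(BJ)/def2-SVP in the gas phase of the endo nitro-bearing carbon at carbon path lies 6.8 kcal/mol below that of the endo nitro-bearing carbon at oxygen path. The barrier in electronic energy above the separated molecules at ωB97M-V/def2-TZVP//B3LYP-D3(BJ)/def2-SVP in the gas phase of the endo nitro-bearing carbon at carbon path lies 5.5 kcal/mol below that of the exo nitro-bearing carbon at oxygen path. The pair that shares the carbon pairing also has a barrier of -12.2 kcal/mol in electronic energy above the separated molecules at B3LYP-D3(BJ)/def2-SVP in the gas phase on the endo nitro-bearing carbon at carbon path. Its partner shows a barrier of -11.3 kcal/mol in electronic energy above the separated molecules at B3LYP-D3(BJ)/def2-SVP in the gas phase on the exo nitro-bearing carbon at carbon path. Within that pair, the barrier in electronic energy above the separated molecules at ωB97M-V/def2-TZVP//B3LYP-D3(BJ)/def2-SVP in the gas phase of the exo nitro-bearing carbon at carbon path lies 1.1 kcal/mol above that of the endo nitro-bearing carbon at carbon path. The endo nitro-bearing carbon at carbon path is favoured over the exo nitro-bearing carbon at carbon path, of the paths computed.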